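`C[C:6](=O)[C:2](C)(N)/[C:5](C)=[N:3]\O`

N3-C6 forms and C6-C2 breaks in the step `C[C:6](=O)[C:2](C)(N)/[C:5](C)=[N:3]\O>>C[C:6](=O)[N:3](O)/[C:5](C)=[C:2](/C)N`. The steps of its class are taken from two public data sets and computed anew: those in which the same pattern of bonds between the same elements forms, breaks and changes in order. The reactant is an open-chain molecule that holds a ketone and an oxime, with C2 between the two groups. C6 is the ketone's carbonyl carbon: it carries the carbonyl oxygen and a methyl group, and its third neighbour is C2. C2 carries no hydrogen. Its four neighbours are C6, C5, the nitrogen of an amino group and the carbon of a methyl group. C5 is the oxime carbon, with a methyl group of its own and a double bond to N3. N3 carries the hydroxyl group of the oxime and has no bond to C6 in the reactant. In the same step C5-C2 rises to a double bond and N3-C5 drops to a single bond. At the saddle point the reacting atoms N3, C6, C2 and C5 form a ring of four atoms. No hydrogen changes its place, and the carbonyl oxygen stays on C6. The product is again an open chain, and what is new in it is the amide link N3-C6 and the double bond C5-C2. N3 now bears the acetyl group, the hydroxyl group and C5, and C2 has become an enamine carbon, bearing its amino and methyl groups on the new double bond.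
Gas phase, electronic energies, barriers from the minimum at the reactant end of the path; the geometries come from B3LYP-D3(BJ)/def2-SVP. +1.0 kcal/mol: by so much this step's barrier moves from M06-2X/def2-TZVP, 58.2 kcal/mol, to ωB97M-V/def2-TZVP, 59.2 kcal/mol. Its class, 282 steps computed alike, has a median of -0.1 kcal/mol for that change, with eight of ten from -0.8 kcal/mol to +1.0 kcal/mol: this step lies at the upper edge of that span. The class's median move, -0.1 kcal/mol, is small: what counts on a next step of this class computed alike is the allowance: the barrier at M06-2X/def2-TZVP with the median added came within 1.1 kcal/mol of the barrier at ωB97M-V/def2-TZVP in eight of ten or more of these steps. On this step itself 58.2 kcal/mol with the median added gives 58.1 kcal/mol, 1.1 kcal/mol from the 59.2 kcal/mol at ωB97M-V/def2-TZVP: within that allowance; taken as it is, the barrier at M06-2X/def2-TZVP misses that at ωB97M-V/def2-TZVP by 1.0 kcal/mol; this step is itself among the 282 steps counted.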